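In `C=C[C:6]#[N+:5][O-:2].C[C@H](Br)[CH:9]=[O:8]>>C=C[C:6]1=[N:5][O:2][C@H:9]([C@H](C)Br)[O:8]1`, a vinyl group sits on C6 of the nitrile oxide and a carbon bearing bromine sits next to C9 of the aldehyde. As drawn, from left to right, this step is a 1,3-dipolar cycloaddition of a nitrile oxide to a carbonyl group. In the nitrile oxide, C6 is joined by a triple bond to N5, which carries the formal positive charge, and N5 is bonded to O2, which carries the formal negative charge. The aldehyde has a double bond between C9 and O8, and C9 carries one hydrogen. The carbon next to C9 is a stereocentre that bears bromine, a methyl group and a hydrogen. The two ends of the nitrile oxide, C6 and O2, are the atoms that take up the carbonyl group. Two bonds form, C6-O8 and O2-C9. C6-N5 drops to a double bond, and O8-C9 drops to a single bond. The new ring contains C6, N5, O2, C9 and O8, and both formal charges are gone. In the product C6 bears the vinyl group, and C9 is a new stereocentre with the ring oxygens O2 and O8, a hydrogen and the bromine-bearing side chain. The two barriers are taken from the separated molecules; one level serves throughout, B3LYP-D3(BJ)/def2-SVP, for geometries and harmonic frequencies too; free energies are for ideal gases at 1 atm each, 298.15 K; in this class two molecules meet at the saddle point. Zero-point energy, thermal enthalpy and entropy all change on the way up; the first two changes, and minus the temperature times the third, make the electronic barrier a free energy of activation. This step's barrier: 6.3 kcal/mol in electronic energy, 20.3 kcal/mol in free energy; the correction is +14.0 kcal/mol. By itself the entropy term is +13.5 kcal/mol: two molecules that moved freely are one unit at the saddle point, and that motion is now vibration. 69 steps counted for the class: a median correction of +13.7 kcal/mol, four in five between +12.7 kcal/mol and +14.7 kcal/mol; this step's correction lies inside that range. With only the electronic barrier of a further step in hand: add 13.7 kcal/mol, keep 1.0 kcal/mol as margin; at least four of five counted steps lay inside. The rule's answer for this step is 20.0 kcal/mol, the calculated barrier 20.3 kcal/mol; they part by 0.3 kcal/mol: inside the margin.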